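At the reactant end of the path there are two molecules, each with all its bonds as drawn: the azide `Cc1ccc(N=[N+]=[N-])cc1` and the alkene `C=CC`. The labelled scheme is `Cc1ccc([N:6]=[N+:8]=[N-:7])cc1.C[CH:1]=[CH2:9]>>Cc1ccc([N:6]2[N:8]=[N:7][C@@H:1](C)[CH2:9]2)cc1`. The step drawn here, read from left to right, is a 1,3-dipolar cycloaddition of an azide to an alkene.

Start with the azide. Its three nitrogens form a chain. N6 carries the benzene ring, whose para position holds a methyl group; N8 stands in the middle with a formal positive charge; N7 sits at the free end with a formal negative charge. The alkene has two carbons joined by a double bond: C1 carries a methyl group, and C9 is a methylene end.

Comparing the two sides of the drawing, two bonds form, N6-C9 and N7-C1. Each joins an outer nitrogen of the chain to a carbon of the alkene, and N8 takes part in neither. As drawn, C9-C1 drops to a single bond, and N6-N8 drops to a single bond too. The product as drawn holds a ring of five atoms, with a methyl group on one of its carbons.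

Two conventions hold for all that comes next. What follows is electronic energy at B3LYP-D3(BJ)/def2-SVP in the gas phase, with each barrier counted from the complex of the two partners, wherever nothing else is named. The bond orders are of Wiberg's kind, in the IAO basis and the charges are IAO charges.

Look at N6 with C9 and at N7 with C1. How far apart do these atoms stand near the start of the stretch, and how high is the energy there? The point at 3% of the stretch of the path in which the bonds change has an electronic energy at B3LYP-D3(BJ)/def2-SVP in the gas phase of 10.3 kcal/mol above the complex of the two partners, with 2.52 Å for N6-C9 (bond order 0.06), 2.62 Å for N7-C1 (0.05).

Where on the path does the transition state lie? 44% of the stretch of the path in which the bonds change lies before the transition state.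

And how far have the bond changes come at that point? Judged by how far the bond changes have come at the transition state, 35% on average (under 40% early, over 60% late), the transition state is early; the per cent of the stretch says where it lies on the way, which is another measure. The path runs in one stage.

How high is that transition state? The climb comes out as a 19.1 kcal/mol barrier in electronic energy above the complex of the two partners at B3LYP-D3(BJ)/def2-SVP in the gas phase. Right beside it stands a 24.1 kcal/mol barrier in electronic energy above the complex of the two partners at ωB97M-V/def2-TZVP//B3LYP-D3(BJ)/def2-SVP in the gas phase.

Return now to N6, C9, N7 and C1. Past the transition state, what lengths and bond orders do the two new bonds reach, and where does the energy stand? The point at 99% of the stretch of the path in which the bonds change has an electronic energy at B3LYP-D3(BJ)/def2-SVP in the gas phase of 13.4 kcal/mol below the complex of the two partners, with 1.60 Å for N6-C9 (bond order 0.90), 1.55 Å for N7-C1 (0.94). From the point at 99% of that stretch the energy has 10.4 kcal/mol yet to fall to the minimum at the product end of the path. The whole path has a -23.8 kcal/mol reaction energy in electronic energy between the minima at the two ends of the path at B3LYP-D3(BJ)/def2-SVP in the gas phase.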